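`C[CH:2]=[C:5]=O.C1CC([CH:4]=[O:7])C1>>C[C@@H:2]1[C:5](=O)[O:7][C@H:4]1C1CCC1`

`O=[C:5]=[CH:2]F.C1CC([CH:4]=[O:7])C1>>O=[C:5]1[C@H:2](F)[C@@H:4](C2CCC2)[O:7]1`

Read from left to right, both reactions drawn here are of one class: each is a [2+2] cycloaddition of a ketene with a carbonyl compound to a beta-lactone.

Same in both, the methyl member and the fluoro member: the carbonyl compound is cyclobutanecarbaldehyde, a cyclobutane ring carrying a formyl group. Its carbonyl carbon is C4, which holds one hydrogen and the ring, and its oxygen is O7. The cyclobutane ring stays intact as drawn. The other molecule is a ketene in each case. Its central carbon C5 has a double bond to oxygen and a double bond to C2, and C2 is the terminal carbon, with one hydrogen and one further group.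

Two bonds form: C2-C4 joins the terminal ketene carbon to the aldehyde carbon, and C5-O7 joins the central ketene carbon to the aldehyde oxygen. C2-C5 drops to a single bond, and C4-O7 drops to a single bond. The group that changes sits on C2, an atom that gains a bond: the methyl member has a methyl group there, the fluoro member a fluorine atom.

Each product is a four-membered ring of three carbons and one oxygen. Around that ring, C5 is the carbonyl carbon, bound to O7 and C2, and C4 carries the cyclobutyl group. Both products are drawn with defined stereocentres at C2 and C4.

All barriers here are electronic energies in the gas phase; a barrier means, for both members, the height above the separated molecules; which barrier is the lower is said only for gaps over 1.0 kcal/mol; the energies at both levels rest on the geometries optimised at B3LYP-D3(BJ)/def2-SVP.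

The methyl member's barrier stands at 17.5 kcal/mol and the fluoro member's at 6.4 kcal/mol at B3LYP-D3(BJ)/def2-SVP: the two lie 11.1 kcal/mol apart, and the fluoro member has the lower barrier.

The methyl member comes to a barrier of 22.0 kcal/mol at ωB97M-V/def2-TZVP, the fluoro member to one of 10.5 kcal/mol: the two lie 11.5 kcal/mol apart, and the fluoro member has the lower barrier.

From B3LYP-D3(BJ)/def2-SVP to ωB97M-V/def2-TZVP the methyl member's barrier moves by +4.5 kcal/mol and the fluoro member's by +4.1 kcal/mol; the fluoro member's barrier less the methyl member's makes a gap of -11.1 kcal/mol before the change and of -11.5 kcal/mol after, a move of 0.4 kcal/mol.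

Across 461 counted pairs of 357 reactions in this class, a barrier's move has a median size of 4.7 kcal/mol, a gap's move one of 0.7 kcal/mol, and eight of ten gaps move by no more than 1.5 kcal/mol; of the 338 pairs whose gap is called at B3LYP-D3(BJ)/def2-SVP, the order is kept at ωB97M-V/def2-TZVP by 306, turned round by 4 and too close to call for 28; this pair is among those counted.

If a further pair of this class is in question, the estimate of the gap at ωB97M-V/def2-TZVP is the gap at B3LYP-D3(BJ)/def2-SVP, to within 1.5 kcal/mol in eight cases of ten; against a gap's 0.7 kcal/mol, a barrier's own median move is 4.7 kcal/mol: twice as much or more; the 1.5 kcal/mol comes from the spread of the gaps' moves and holds nothing of the error of either level.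

For this pair the gap's move is 0.4 kcal/mol: within the 1.5 kcal/mol of eight in ten; the order of the two holds, with the fluoro member the lower at B3LYP-D3(BJ)/def2-SVP as at ωB97M-V/def2-TZVP.

How often such an estimate holds was counted on some computed cases of the class; for further cases it may hold less often.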